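Two methylene groups flank the reacting carbon, and one methylene group sits on the reacting sulfur, in the reaction as drawn: `C1C[C:4](=[O+:9][O-:7])C1.CC(=O)CC[SH:6]>>CC(=O)CC[S:6][C:4]1([O:9][OH:7])CCC1`. The step drawn here, read from left to right, is an addition of the S-H bond of a single thiol molecule across a carbonyl oxide, computed in the gas phase. On the left, `[O-:7][O+:9]=[C:4]1CCC1` is built on a four-membered carbon ring. Its ring carbon C4 carries a double bond to O9, and O9 carries O7; as drawn, O9 has a positive formal charge and O7 a negative one. The partner, `CC(=O)CC[SH:6]`, is a methyl ketone whose chain of two methylene groups ends in the sulfur S6, and S6 bears the hydrogen H6. On the right stands one molecule, `CC(=O)CC[S:6][C:4]1([O:9][OH:7])CCC1`. New on this side are C4-S6, which ties the ketone chain to the ring carbon, and O7-H6, which turns the oxygen pair into a hydroperoxide group. Gone is S6-H6: H6 passes from S6 to O7. C4-O9 drops to a single bond, and the product is drawn with no formal charges. C4 now bears both S6 and O9. S6 now sits between C4 and the chain's methylene group. The two levels differ in how the energy is computed, not in the structures: the geometries are those of B3LYP-D3(BJ)/def2-SVP; all energies are electronic energies in the gas phase; by reaction energy is meant the difference between the separate, relaxed molecules of the two sides. From B3LYP-D3(BJ)/def2-SVP to B3LYP-D3(BJ)/def2-TZVP this step's reaction energy goes from -52.0 kcal/mol to -45.1 kcal/mol: a shift of +6.9 kcal/mol. Among the 92 steps counted for this class, the shift has its median at +6.0 kcal/mol; +5.2 kcal/mol to +7.4 kcal/mol holds eight of ten; among those counted, this step lies inside that span. For a further step in this class, the class's rule gives that step's reaction energy at B3LYP-D3(BJ)/def2-TZVP as the one at B3LYP-D3(BJ)/def2-SVP plus 6.0 kcal/mol, allowing 1.4 kcal/mol (how far that span reaches from its median); it is the shift's spread that the margin measures: how near either level comes to the true value is another matter. Worked on this step, -52.0 kcal/mol plus 6.0 kcal/mol makes -46.0 kcal/mol, where B3LYP-D3(BJ)/def2-TZVP gives -45.1 kcal/mol, 0.9 kcal/mol away, inside the margin; taken over unchanged, the value at B3LYP-D3(BJ)/def2-SVP would lie 6.9 kcal/mol from the one at B3LYP-D3(BJ)/def2-TZVP.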